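`COC(OC)[C:1]1=[CH:5][C@@H:7]2[CH:8]=[CH:10][C@H:2]1[CH2:4][CH2:3]2`

A dimethoxymethyl group stands on C1 of the reactant; C1 is an alkene carbon joined to the bridgehead C2, and its partner in that double bond, C5, bears one hydrogen and is joined to the other bridgehead, C7. The reaction as drawn is `COC(OC)[C:1]1=[CH:5][C@@H:7]2[CH:8]=[CH:10][C@H:2]1[CH2:4][CH2:3]2>>COC(OC)[c:1]1[cH:5][cH:7][cH:8][cH:10][cH:2]1.[CH2:4]=[CH2:3]`. As drawn, from left to right, this step is a retro-Diels-Alder loss of an alkene from a bicyclooctadiene to an arene. Three bridges link C2 and C7 in the reactant, and each bridgehead bears one hydrogen. One bridge is the substituted alkene unit of C1 and C5. Another is the unsubstituted alkene unit of C10 and C8, with C10 on C2, C8 on C7 and one hydrogen on each. The remaining bridge is the saturated pair of methylene carbons C4 and C3, with C4 on C2 and C3 on C7. The two alkene bridges and the bridgeheads make up a six-membered ring with two double bonds. The carbon-oxygen bonds of the dimethoxymethyl group stand unchanged on both sides of the reaction. Two bonds break: C7-C3 and C2-C4, the links from the bridgeheads to the saturated bridge. C4-C3 rises to a double bond, and the two methylene carbons leave as ethene. C7-C5, C7-C8, C1-C2 and C2-C10, drawn as single bonds in the reactant, gain double-bond character, while C5-C1 and C10-C8, drawn as double bonds in the reactant, become ring bonds of the arene. What is new in `COC(OC)[c:1]1[cH:5][cH:7][cH:8][cH:10][cH:2]1` is the benzene ring: C2 and C7 now bear one hydrogen each as ring carbons, and the dimethoxymethyl group on C1 is the ring's one substituent. On geometries from B3LYP-D3(BJ)/def2-SVP throughout: electronic energies in the gas phase, with barriers from the reactant at its lowest located minimum. The barrier of this step: 32.6 kcal/mol at M06-2X/def2-TZVP; 35.8 kcal/mol at ωB97M-V/def2-TZVP; the move, +3.2 kcal/mol. Of its class 112 steps are computed alike: for them that move has a median of +3.2 kcal/mol, and eight of ten lie between +2.9 kcal/mol and +3.5 kcal/mol: this step lies inside that span. What to allow for on a next step of this class computed alike: 0.3 kcal/mol around the barrier at M06-2X/def2-TZVP with the class's median added, as in eight of ten or more of these steps. On this step itself 32.6 kcal/mol with the median added gives 35.8 kcal/mol, 0.0 kcal/mol from the 35.8 kcal/mol at ωB97M-V/def2-TZVP: within that allowance; without the median added the miss is 3.2 kcal/mol; this step is one of the 112 steps counted.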